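`CC(=O)c1ccc([C:7]2=[C:8](Cl)[C:9](=[O:5])[C:4](=[O:6])[O:2]2)cc1>>CC(=O)c1ccc([C:7]([C:8](Cl)=[C:9]=[O:5])=[O:2])cc1.[C-:4]#[O+:6]`

`CC(=O)O[C:7]1=[C:8](Cl)[C:9](=[O:5])[C:4](=[O:6])[O:2]1>>CC(=O)O[C:7]([C:8](Cl)=[C:9]=[O:5])=[O:2].[C-:4]#[O+:6]`

The two reactions shown share their class: either one, taken from left to right as drawn, is a loss of carbon monoxide from a furan-2,3-dione to an alpha-oxoketene.

Both reactions start from the same five-membered ring, built from O2, C4, C9, C8 and C7, with chlorine on C8, the carbonyl oxygen O5 on C9 and the carbonyl oxygen O6 on C4. On the left-hand side of the 4-acetylphenyl member and of the acetoxy member stands one such ring molecule; on the right-hand side of each stand two molecules, an open-chain alpha-oxoketene and carbon monoxide. Two bonds break, O2-C4 and C4-C9, and C4 with O6 leaves the ring as the carbon monoxide. C4-O6 is drawn as a double bond on the left and as a triple bond on the right. O2-C7 rises to a double bond, and O2 becomes a carbonyl oxygen on C7. C9-C8 rises to a double bond, and C8-C7 drops to a single bond. The one group that is changed is the substituent on C7: in the 4-acetylphenyl member it is bonded through a benzene ring carbon, in the acetoxy member through its ester oxygen. On both sides of both reactions this group stands directly on C7, an atom whose bonds change. The acetyl group of the 4-acetylphenyl member lies across the benzene ring from C7, and the acetyl carbonyl of the acetoxy member lies one oxygen away from C7.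

Gas phase and electronic energy are common to the four reaction energies; the structures of reactants and products were optimised once, at B3LYP-D3(BJ)/def2-SVP, and both levels use them; which member has the lower, that is the more negative, reaction energy is said only for differences above 1.0 kcal/mol; both reaction energies are defined alike: the difference between the separate, relaxed molecules of the two sides, with the left-hand side subtracted. The reaction energies at M06-2X/def2-TZVP are 21.5 kcal/mol (the 4-acetylphenyl member) and 9.4 kcal/mol (the acetoxy member): a difference of 12.1 kcal/mol, and the acetoxy member lies lower. At ωB97M-V/def2-TZVP the 4-acetylphenyl member shows a reaction energy of 20.1 kcal/mol, the acetoxy member one of 8.8 kcal/mol, so that the acetoxy member lies 11.3 kcal/mol lower. Subtracting the 4-acetylphenyl member's reaction energy from the acetoxy member's gives the energy of a formal exchange: the acetoxy member's reaction forwards, the 4-acetylphenyl member's backwards. On going from M06-2X/def2-TZVP to ωB97M-V/def2-TZVP the reaction energy of the 4-acetylphenyl member shifts by -1.4 kcal/mol, the one of the acetoxy member by -0.6 kcal/mol: the difference goes from -12.1 kcal/mol to -11.3 kcal/mol, a change of 0.8 kcal/mol. In this class, where 345 pairs of 238 reactions are counted, this change of level shifts a reaction energy by 0.6 kcal/mol and the difference within a pair by 0.2 kcal/mol, median sizes; in eight pairs out of ten the difference changes by at most 0.7 kcal/mol; a lower member can be named at M06-2X/def2-TZVP in 197 pairs: at ωB97M-V/def2-TZVP the same member is lower in 184, the other in none, and the call is too close in 13; this pair was itself counted. Given a further pair from this class, estimate the difference at ωB97M-V/def2-TZVP by the one at M06-2X/def2-TZVP; eight times out of ten the two lie within 0.7 kcal/mol; of the 197 ranked pairs the ranking survives in 184; single reaction energies are shifted at least twice as much, 0.6 kcal/mol against 0.2 kcal/mol in the median; what is measured is the change of level, not the error of either level. For this pair the rule is off by 0.8 kcal/mol, a miss outside the 0.7 kcal/mol that covers eight pairs in ten; the ranking is the same both times: the acetoxy member lies lower at M06-2X/def2-TZVP and at ωB97M-V/def2-TZVP.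

How often such an estimate holds was counted on some computed cases of the class; for further cases it may hold less often.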